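`C[Se][C@H]1C[C@:5]2(C)[N:6]=[CH:2][C@H:7]1[N:4]=[N:9]2>>C[Se][C@H]1C[C:5](C)=[N:6][CH:2]=[CH:7]1.[N:4]#[N:9]`

`C[C@@:5]12CC[C@@H:7]([CH:2]=[N:6]1)[N:4]=[N:9]2>>C[C:5]1=[N:6][CH:2]=[CH:7]CC1.[N:4]#[N:9]`

One class holds both reactions shown: taken from left to right as drawn, either one is a retro-Diels-Alder loss of dinitrogen from the bridged adduct of an azine and an alkene or allene.

One swap separates the two structures: the methylseleno member carries a methylseleno group on an unlabelled ring carbon, and the hydrogen member has a hydrogen on that carbon. Left-hand side, both members: one bridged bicycle with C5 and C7 as bridgeheads, C5 bearing a methyl group. Three two-atom bridges join them: N9 and N4, double-bonded to each other; N6 and C2, also double-bonded; and a methylene paired with the swap carbon. Right-hand side, both members: two molecules, a six-membered ring holding C5, N6, C2 and C7, plus dinitrogen. Gone are C5-N9 and N4-C7, the two bonds that tied the nitrogen bridge to the bridgeheads. N4-N9 rises to a triple bond. In the ring, C5-N6 rises to a double bond, C7-C2 rises to a double bond, and C2-N6 drops to a single bond. Where the swap sits on the left: its carbon is bonded directly to C7, with the methylene between it and C5. On the right, that carbon is bonded to C7, now an end of the C7-C2 double bond, and the methylene separates it from C5, now an end of the C5-N6 double bond.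

Neither the kind of energy nor the level changes: each number is an electronic reaction energy at B3LYP-D3(BJ)/def2-SVP; the four numbers rest on the structures optimised in the gas phase; a reaction energy is, for both members, the difference between the separate, relaxed molecules of the two sides, left-hand side subtracted from right-hand side; lower means more negative or less positive, and a lower member is named only where the two differ by more than 1.0 kcal/mol.

The methylseleno member has a reaction energy of -35.9 kcal/mol in the gas phase, the hydrogen member one of -31.6 kcal/mol: the methylseleno member is lower in reaction energy by 4.3 kcal/mol.

Taken in a conductor-like polarizable continuum model of toluene, the reaction energy is -34.8 kcal/mol in the methylseleno member's case and -30.1 kcal/mol in the hydrogen member's; the two differ by 4.7 kcal/mol, with the methylseleno member the lower.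

The hydrogen member's reaction energy less the methylseleno member's equals the energy of an exchange on paper, in which the hydrogen member's reaction runs forwards and the methylseleno member's backwards.

On going from the gas phase to the conductor-like model of toluene the reaction energy of the methylseleno member shifts by +1.1 kcal/mol, the one of the hydrogen member by +1.5 kcal/mol; the difference between the two changes by 0.4 kcal/mol, from +4.3 kcal/mol to +4.7 kcal/mol.

The count for this class covers 416 pairs built from 385 reactions: by size, reaction energies shift by 1.3 kcal/mol in the median and differences change by 0.2 kcal/mol; eight in ten differences change by no more than 0.4 kcal/mol; for the 191 pairs that can be ranked in the gas phase, the ranking in the conductor-like model of toluene is the same in 179, reversed in none and too close to call in 12; this pair is one of the pairs counted for the class.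

For one more pair from the class, no correction is applied: the difference in the gas phase is taken over in the conductor-like model of toluene, and eight times out of ten that misses by 0.4 kcal/mol or less; the ranking is kept in 179 of 191 ranked pairs; a difference changes by 0.2 kcal/mol in the median, a reaction energy on its own shifts by 1.3 kcal/mol: at least twice as much; agreement between the two settings is counted; the accuracy of the continuum model is a separate matter.

This pair: a change of 0.4 kcal/mol in the difference, within the 0.4 kcal/mol that covers eight pairs in ten; the methylseleno member stays the lower member, in the gas phase and in the conductor-like model of toluene.

How often such an estimate holds was counted on some computed cases of the class; for further cases it may hold less often.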